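Which bonds in this step are the last to move?

I start from the drawing: `COC[Se:4]C.Clc1ccc([C:5](=[O:2])[O:8][OH:9])cc1>>COC[Se@@:4](C)=[O:9].Clc1ccc([C:5]([OH:2])=[O:8])cc1`. The step drawn here, read from left to right, is an oxidation of a selenide to the selenoxide by a peracid. Partner A is `COC[Se:4]C`, which bears Se4, and partner B is `[O:2]=[C:5]([O:8][OH:9])c1ccc(Cl)cc1`, which bears O2, C5, H9, O8 and O9.

I read partner A. Se4 carries a methyl group and a methoxymethyl group, and it has no bond to oxygen yet. Now partner B. C5 carries the chlorophenyl ring, the doubly bonded O2 and the singly bonded O8. O8 is bonded to O9, and O9 is bonded to H9.

On the right of the arrow, Se4 holds O9 and the former H9 sits on O2. So Se4-O9 forms and H9-O2 forms. O9-H9 breaks and O9-O8 breaks. That is two bonds forming and two breaking. C5-O2 drops to a single bond, and O8-C5 rises to a double bond.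

That leaves me with open questions. Does an intermediate lie on the way? Does O9 part from O8 while H9 is still bound to it? I take them in turn.

The intermediate comes up right away: the path runs in one stage.

Now the geometry. The peroxide unit opens with O9-O8 measuring 1.42 Å at the reactant end of the path and O9-H9 measuring 0.99 Å. The saddle point has 2.38 Å for Se4-O9 and 1.76 Å for H9-O2 and 0.99 Å for O9-H9 and 1.72 Å for O9-O8 at the transition state.

Lengths alone leave me without a common scale, so I switch to bond orders. By bond order is meant the Wiberg bond order in the IAO basis, by charge the IAO charge, at B3LYP-D3(BJ)/def2-SVP.

How far has each bond come? I begin with the two bonds at the selenium end of the oxygen transfer: O9-O8 has made 38% of its change in bond order at the transition state, and Se4-O9 has made 29% of its change in bond order. Then the two bonds to the hydrogen: H9-O2 has made 17% of its change in bond order, and O9-H9 has made 0% of its change in bond order.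

I place this point on the path. The four forming and breaking bonds have made 21% of their change in bond order on average. This is an early transition state.

Now the sequence I asked about. Along the path O9-H9 lags behind O9-O8, and along the path Se4-O9 changes before O9-H9. The hydrogen's two bonds form a pair: along the path H9-O2 and O9-H9 change together.

Which partner gives up electrons on the way to this point? I compare each atom with itself. Se4 goes in with a charge of 0.11 e on Se4 at the reactant end of the path and stands with a charge of 0.31 e on Se4 at the transition state. On partner B, O8 goes in with a charge of -0.19 e on O8 at the reactant end of the path and stands with a charge of -0.31 e on O8 at the transition state.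

Energies come next. The level is ωB97M-V/def2-TZVP//B3LYP-D3(BJ)/def2-SVP in the gas phase and the energies are given in free energy (low modes after Grimme, 1 M), unless something else is named; a barrier is counted from the complex of the two partners.

What does it cost to bend each partner into shape? The electronic distortion energy of partner B at B3LYP-D3(BJ)/def2-SVP in the gas phase, 16.6 kcal/mol, is larger than that of partner A, 2.9 kcal/mol. I set the interaction beside those costs: the 2.9 kcal/mol of electronic energy to distort partner A, the 16.6 kcal/mol of electronic energy to distort partner B and the electronic interaction energy of -17.0 kcal/mol between them add up to the barrier of 2.5 kcal/mol in electronic energy above the separated molecules at B3LYP-D3(BJ)/def2-SVP in the gas phase.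

How high is the barrier from the complex? The calculation gives a barrier of 17.4 kcal/mol in free energy (low modes after Grimme, 1 M) above the complex of the two partners at ωB97M-V/def2-TZVP//B3LYP-D3(BJ)/def2-SVP in the gas phase.

Where does the step end? It closes with a reaction energy in free energy (low modes after Grimme, 1 M) between the minima at the two ends of the path at ωB97M-V/def2-TZVP//B3LYP-D3(BJ)/def2-SVP in the gas phase that comes to -43.7 kcal/mol.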